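`CC(=O)[C:8]#[N+:2][O-:6].C1CC1[CH:3]=[CH2:4]`

An acetyl group sits on C8 and a cyclopropyl group sits on C3 in the reaction `CC(=O)[C:8]#[N+:2][O-:6].C1CC1[CH:3]=[CH2:4]>>CC(=O)[C:8]1=[N:2][O:6][CH2:4][C@H:3]1C1CC1`. Beyond these two groups, the reacting carbons of the alkene carry only hydrogens: one on C3 and two on C4. The step drawn here, read from left to right, is a 1,3-dipolar cycloaddition of a nitrile oxide to an alkene. In the nitrile oxide `CC(=O)[C:8]#[N+:2][O-:6]`, the reacting atoms run in the chain C8, N2, O6. C8 is triply bonded to N2, N2 carries a formal positive charge, and O6 is a terminal oxygen, singly bonded to N2, with a formal negative charge. The carbonyl carbon of the acetyl group stands directly on C8, and that carbon also bears a methyl group and a doubly bonded oxygen. N2 and O6 bear no substituent. In the alkene `[CH2:4]=[CH:3]C1CC1`, C3 and C4 are joined by a double bond. C3 is the substituted end, joined to one carbon of the three-membered ring of the cyclopropyl group, and C4 is an unsubstituted terminal methylene. The two ends of the alkene therefore differ as drawn, and so do the two ends of the nitrile oxide, one a carbon and the other an oxygen.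

Two bonds form in this step. C8-C3 joins the carbon end of the nitrile oxide to the substituted alkene carbon, and O6-C4 joins the oxygen end to the methylene end. C8-N2 drops to a double bond, and C3-C4 drops to a single bond. N2-O6 is drawn as a single bond on both sides of the reaction. The formal charges on N2 and O6 are gone in the drawn product `CC(=O)[C:8]1=[N:2][O:6][CH2:4][C@H:3]1C1CC1`, whose ring runs through C8, N2, O6, C4 and C3. In that product, C8 still bears the acetyl group and is doubly bonded to N2. C3 bears the cyclopropyl group and one hydrogen, and it is drawn with a defined configuration. C4 is a methylene standing between O6 and C3. The bonds inside the acetyl and cyclopropyl groups are drawn unchanged. At the saddle point, the reacting atoms form a ring of five atoms.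

At B3LYP-D3(BJ)/def2-SVP in the gas phase: electronic energies, counted from the complex of the two partners; a bond's progress is the share made of its change in Wiberg bond order between the path's two ends. The step has a barrier of 14.5 kcal/mol and a reaction energy of -38.5 kcal/mol. The saddle point in numbers: C8-C3 2.20 Å (bond order 0.28) and O6-C4 2.46 Å (bond order 0.19). At the saddle point the two forming bonds have come 25% of their way on the mean; its class, 1,461 steps computed alike, has a median of 26%, with eight of ten from 21% to 31%: this step lies inside that span. Of these steps the half with a reaction energy of -34.6 kcal/mol or under has its saddle points at a median of 24%, the other half at 29%: in this class the bonds have come less far at the saddle points of the more downhill steps; this step is of the more downhill half. Beside two other classes computed alike, from the most downhill on, each with its median reaction energy and the median of how far the bonds have come at its saddle points: this step's own class, 1,461 steps: -34.6 kcal/mol, 26%; 342 steps of the kind a [2+2] cycloaddition of a ketene with a carbonyl compound to a beta-lactone: -30.7 kcal/mol, 34%; 143 steps of the kind a [2+2] cycloreversion of a beta-lactone to a ketene and a carbonyl compound: +25.4 kcal/mol, 62%. With the geometries unchanged, a better level, ωB97M-V/def2-TZVP, gives this step a reaction energy of -47.1 kcal/mol. At ωB97M-V/def2-TZVP the median reaction energy for this step's class would be about -45 kcal/mol in place of -34.6 kcal/mol.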